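Start with the groups on the reacting atoms, as drawn: `C/[N+:7]([CH2-:8])=[CH:3]/[C:2](C)=O.CS[C:6]#[C:5]C>>CS[C:6]1=[C:5](C)[C@@H:3]([C:2](C)=O)[N:7](C)[CH2:8]1`. The step drawn here, read from left to right, is a 1,3-dipolar cycloaddition of an azomethine ylide to an alkyne. In the ylide, N7 carries the formal positive charge and a methyl group, and it is double-bonded to C3 and single-bonded to C8. C3 bears one hydrogen and an acetyl group, attached through its carbonyl carbon C2. C8 is a methylene end with two hydrogens and the formal negative charge. In the alkyne, C5 bears a methyl group and C6 a methylthio group, attached through sulfur, and the two carbons share the triple bond. Two bonds form: C3-C5 joins the acetyl-bearing carbon to the methyl-bearing alkyne carbon, and C8-C6 joins the methylene end to the sulfur-bearing alkyne carbon. C5-C6 drops to a double bond, and C3-N7 to a single bond. The product has a new five-membered ring of four carbons and one nitrogen, and neither formal charge remains. C3 is now a stereocentre, drawn as one configuration. Gas phase, electronic energies, barriers from the separated molecules; the geometries come from B3LYP-D3(BJ)/def2-SVP. From B3LYP-D3(BJ)/def2-SVP to ωB97M-V/def2-TZVP this step's barrier goes from 2.1 kcal/mol to 5.5 kcal/mol: by +3.4 kcal/mol. The moves of 209 steps computed alike in its class have the median +2.8 kcal/mol; eight of ten moves range from +1.9 kcal/mol to +3.7 kcal/mol: this step lies inside that span. The ωB97M-V/def2-TZVP barrier of a next step computed alike is estimated from its B3LYP-D3(BJ)/def2-SVP barrier by adding the class's median, and 0.9 kcal/mol is the allowance: for eight of ten or more of the counted steps the allowance was enough. This step's own two misses: 3.4 kcal/mol with nothing added, 0.6 kcal/mol with the median added (4.9 kcal/mol against 5.5 kcal/mol); the second is within the allowance. This step belongs to the 209 steps counted.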